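In `CCOC(=O)[N-:1]/[N+:6](C)=[N:8]/C.Cl[C:4]#[CH:3]>>CCOC(=O)[N:1]1[N:6](C)[N:8](C)[CH:3]=[C:4]1Cl`, the ester group sits on N1, which bears the formal negative charge. Methyl groups sit on N6, which bears the formal positive charge, and on N8. In the second partner, chlorine sits on C4 and hydrogen on C3.

The step drawn here, read from left to right, is a 1,3-dipolar cycloaddition of an azimine to an alkyne.

N1-C4 and N8-C3 are the two bonds that form. N8-N6 drops to a single bond, and C3-C4 is drawn as a double bond in the product. The product is drawn with a five-membered ring.

The forecaster reasoned that the ester group on N1 would make the azimine less nucleophilic and would raise the barrier somewhat. It thought the methyl groups on N6 and N8 would partly compensate. The forecaster judged that the chlorine on C4 would activate the alkyne only weakly. The forecaster expected a barrier typical of a reactive azimine meeting a weakly activated alkyne.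

For the energy of the whole step, the forecaster reasoned that two strong carbon-nitrogen sigma bonds would be gained against one carbon-carbon pi bond and one nitrogen-nitrogen pi bond. It also expected the azimine to give up part of its delocalization, and it expected two weak nitrogen-nitrogen single bonds in the ring. The forecaster concluded that the step should be downhill in electronic energy.

As a convention for what comes next, unless something else is named, an energy here is an electronic energy at ωB97M-V/def2-TZVP on geometries from B3LYP-D3(BJ)/def2-SVP in the gas phase, and a barrier is counted from the separated molecules. For this saddle point the calculation finds a barrier in electronic energy above the separated molecules at ωB97M-V/def2-TZVP//B3LYP-D3(BJ)/def2-SVP in the gas phase that comes to 11.8 kcal/mol. As to the height of the climb, the blind forecast of 14.0 kcal/mol for the barrier in electronic energy above the separated molecules at ωB97M-V/def2-TZVP//B3LYP-D3(BJ)/def2-SVP in the gas phase came out 2.2 kcal/mol too high.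

A second zero is available at the reactant end of the path, and there stands a barrier in electronic energy above the complex of the two partners at ωB97M-V/def2-TZVP//B3LYP-D3(BJ)/def2-SVP in the gas phase that comes to 16.6 kcal/mol. Between the two zeros, counted from the complex of the two partners the barrier in electronic energy at B3LYP-D3(BJ)/def2-SVP in the gas phase is 6.6 kcal/mol higher than counted from the separated molecules. Keep basis-set superposition in mind: with a double-zeta basis, partners that sit close use each other's basis functions, so the complex and the saddle point both come out a few kcal/mol too low relative to the separated molecules.

The next question is what the method contributes once the structures stay fixed. The barrier in electronic energy above the separated molecules in the gas phase, always with the saddle point and the minima on both sides as optimised at B3LYP-D3(BJ)/def2-SVP, comes to 6.5 kcal/mol at B3LYP-D3(BJ)/def2-SVP, 5.8 kcal/mol at B3LYP-D3(BJ)/6-31G(d), 8.2 kcal/mol at M06-2X/6-31G(d), 10.3 kcal/mol at ωB97X-D/def2-SVP and 11.8 kcal/mol at ωB97M-V/def2-TZVP. Take first the change of basis set alone, where going from B3LYP-D3(BJ)/def2-SVP to B3LYP-D3(BJ)/6-31G(d)//B3LYP-D3(BJ)/def2-SVP, in electronic energy in the gas phase, moves the barrier, counted from the separated molecules, by 0.7 kcal/mol, which counts as about the same. Two other functionals come next, and here going from B3LYP-D3(BJ)/def2-SVP to M06-2X/6-31G(d)//B3LYP-D3(BJ)/def2-SVP, in electronic energy in the gas phase, raises the barrier, counted from the separated molecules, by 1.7 kcal/mol, while going from B3LYP-D3(BJ)/def2-SVP to ωB97X-D/def2-SVP//B3LYP-D3(BJ)/def2-SVP, in electronic energy in the gas phase, raises the barrier, counted from the separated molecules, by 3.8 kcal/mol.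

The continuum models come last. For acetonitrile, going from the gas phase to a conductor-like polarizable continuum model of acetonitrile at B3LYP-D3(BJ)/def2-SVP, in electronic energy, raises the barrier, counted from the separated molecules, by 3.0 kcal/mol, and going from the gas phase to the SMD (solvation model based on density) continuum model of acetonitrile at B3LYP-D3(BJ)/def2-SVP, in electronic energy, raises the barrier, counted from the separated molecules, by 1.4 kcal/mol. For toluene, going from the gas phase to a conductor-like polarizable continuum model of toluene at B3LYP-D3(BJ)/def2-SVP, in electronic energy, raises the barrier, counted from the separated molecules, by 1.7 kcal/mol, while going from the gas phase to the SMD (solvation model based on density) continuum model of toluene at B3LYP-D3(BJ)/def2-SVP, in electronic energy, moves the barrier, counted from the separated molecules, by 0.1 kcal/mol, which counts as about the same.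

The path ends with a reaction energy of -53.1 kcal/mol in electronic energy between the minima at the two ends of the path at ωB97M-V/def2-TZVP//B3LYP-D3(BJ)/def2-SVP in the gas phase. Beside it stands a reaction energy of -52.5 kcal/mol in electronic energy between the minima at the two ends of the path at B3LYP-D3(BJ)/def2-SVP in the gas phase. The calculation also reaches a reaction energy of -65.1 kcal/mol in electronic energy between the separate, relaxed molecules of the two sides at ωB97M-V/def2-TZVP//B3LYP-D3(BJ)/def2-SVP in the gas phase. The blind forecast of -45.0 kcal/mol for the reaction energy in electronic energy between the separate, relaxed molecules of the two sides at ωB97M-V/def2-TZVP//B3LYP-D3(BJ)/def2-SVP in the gas phase came out 20.1 kcal/mol too high.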